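`CC(C)(C)OC[CH:5]=[O+:3][BH-:8](C)C`

What does this adduct do at its reacting atoms, and which bonds change between which atoms?

Start with what is drawn around those atoms. B8 carries two methyl groups, H8 and O3, and it bears a formal negative charge. O3 bears a formal positive charge and stands double-bonded to C5, which carries one hydrogen and a methylene group; that methylene group leads through an ether oxygen to a tert-butyl group. The reaction as drawn is `CC(C)(C)OC[CH:5]=[O+:3][BH-:8](C)C>>CC(C)(C)OC[CH2:5][O:3][B:8](C)C`.

As drawn, from left to right, this step is a hydride shift from boron to carbon in the Lewis adduct of a borane and a carbonyl compound.

The molecule on the left is that adduct, overall neutral, built from dimethylborane and tert-butoxyacetaldehyde. The product carries no formal charges, and B8 in it has three bonds: two to methyl groups and one to O3. H8 passes from B8 to C5: the H8-C5 bond forms and the B8-H8 bond breaks. C5-O3 drops to a single bond, and C5 ends as a methylene carbon bearing two hydrogens.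

Barriers are told in electronic energy, at B3LYP-D3(BJ)/def2-SVP; each barrier stands above the reactant at its lowest located minimum; a solvent model enters by single points alone, on the geometries optimised in the gas phase.

For this step a barrier of 11.6 kcal/mol in the gas phase stands beside one of 14.2 kcal/mol in a conductor-like polarizable continuum model of acetonitrile, a shift of +2.6 kcal/mol with the change of medium.

Across the 257 steps counted in this class, the shifts centre on a median of +2.8 kcal/mol, with eight of ten inside +2.0 kcal/mol to +3.4 kcal/mol; this step, itself counted, lies within that span.

Turning to a further step of this class, add 2.8 kcal/mol to its barrier in the gas phase to estimate the one in the conductor-like model of acetonitrile; the margin on that is 0.8 kcal/mol (so far does the span reach from its median); the margin is as wide as the shift scatters in the class and says nothing of a model's accuracy.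

For the step at hand, 11.6 kcal/mol plus 2.8 kcal/mol gives 14.4 kcal/mol; computed in the conductor-like model of acetonitrile, the barrier is 14.2 kcal/mol, so that 0.2 kcal/mol lies between the two, inside the margin; with nothing added the gap would be 2.6 kcal/mol.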